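Look first at which groups sit on the reacting atoms in the step as drawn: `C/[C:9](c1ccc([N+](=O)[O-])cc1)=[S+:2]\[O-:8].CC(=O)[C:3]#[CH:5]>>CC(=O)[C:3]1=[CH:5][C@@:9](C)(c2ccc([N+](=O)[O-])cc2)[S:2][O:8]1`. C9 carries a methyl group and a para-nitrophenyl ring; C9 is doubly bonded to S2, which bears a formal positive charge, and O8 on S2 bears the negative one. C3 carries the acetyl group, and C5 is the terminal carbon with its hydrogen. The step drawn here, read from left to right, is a 1,3-dipolar cycloaddition of a sulfine (a thiocarbonyl oxide) to an alkyne. Two bonds form, C9-C5 and O8-C3, and a ring of five atoms closes. C9-S2 drops to a single bond, and C3-C5 drops from a triple to a double bond.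

So what would you expect for the climb? The forecaster reasoned that the methyl and aryl groups on C9 would raise the barrier. It thought the nitro group would narrow the orbital gap only slightly, since the alkyne partner would itself be electron-poor. It judged the orbital coefficients poorly aligned for oxygen at C3 and carbon at C5.

And the far side of the step? The forecaster expected energy to be released, since two pi bonds would give way to two sigma bonds. It reasoned that the gain would be tempered by lost delocalization in the sulfine and by a weak sulfur-oxygen bond in a small ring.

Now the calculation. What follows is electronic energy at ωB97M-V/def2-TZVP on geometries from B3LYP-D3(BJ)/def2-SVP in the gas phase wherever nothing else is named, with each barrier counted from the separated molecules. The saddle point comes out with an 18.4 kcal/mol barrier in electronic energy above the separated molecules at ωB97M-V/def2-TZVP//B3LYP-D3(BJ)/def2-SVP in the gas phase. On that climb, the blind forecast of 24.0 kcal/mol for the barrier in electronic energy above the separated molecules at ωB97M-V/def2-TZVP//B3LYP-D3(BJ)/def2-SVP in the gas phase came out 5.6 kcal/mol too high.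

But which barrier do you mean? Include the zero-point energy and you have a 19.4 kcal/mol barrier in electronic energy with zero-point energy above the separated molecules at ωB97M-V/def2-TZVP//B3LYP-D3(BJ)/def2-SVP in the gas phase. The next kind gives an 18.8 kcal/mol barrier in enthalpy above the separated molecules at ωB97M-V/def2-TZVP//B3LYP-D3(BJ)/def2-SVP in the gas phase. Free energy brings a 32.7 kcal/mol barrier in free energy (harmonic, 1 atm) above the separated molecules at ωB97M-V/def2-TZVP//B3LYP-D3(BJ)/def2-SVP in the gas phase. Change the standard state and you read a 30.8 kcal/mol barrier in free energy (harmonic, 1 M) above the separated molecules at ωB97M-V/def2-TZVP//B3LYP-D3(BJ)/def2-SVP in the gas phase.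

Grimme's treatment of low modes gives each vibration an entropy between that of a harmonic oscillator and that of a free rotor, the softer the vibration the closer to the rotor, while zero-point energy and enthalpy stay harmonic. With that treatment you find a 31.7 kcal/mol barrier in free energy (low modes after Grimme, 1 M) above the separated molecules at ωB97M-V/def2-TZVP//B3LYP-D3(BJ)/def2-SVP in the gas phase.

What about the method, on the same geometries? The barrier in electronic energy above the separated molecules in the gas phase, always with the saddle point and the minima on both sides as optimised at B3LYP-D3(BJ)/def2-SVP, comes to 8.8 kcal/mol at B3LYP-D3(BJ)/def2-SVP, 16.3 kcal/mol at B3LYP-D3(BJ)/def2-TZVP, 19.5 kcal/mol at M06-2X/def2-TZVP, 14.9 kcal/mol at PBE0-D3(BJ)/def2-TZVP and 18.4 kcal/mol at ωB97M-V/def2-TZVP.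

Last come the continuum models. For acetonitrile, going from the gas phase to a conductor-like polarizable continuum model of acetonitrile at B3LYP-D3(BJ)/def2-SVP, in electronic energy, raises the barrier, counted from the separated molecules, by 2.6 kcal/mol. For toluene, going from the gas phase to a conductor-like polarizable continuum model of toluene at B3LYP-D3(BJ)/def2-SVP, in electronic energy, raises the barrier, counted from the separated molecules, by 1.5 kcal/mol.

Where does the step lead? The path ends with a reaction energy of -44.7 kcal/mol in electronic energy between the minima at the two ends of the path at ωB97M-V/def2-TZVP//B3LYP-D3(BJ)/def2-SVP in the gas phase. The two sides show a reaction energy of -51.7 kcal/mol in electronic energy between the separate, relaxed molecules of the two sides at ωB97M-V/def2-TZVP//B3LYP-D3(BJ)/def2-SVP in the gas phase. The blind forecast of -28.0 kcal/mol for the reaction energy in electronic energy between the separate, relaxed molecules of the two sides at ωB97M-V/def2-TZVP//B3LYP-D3(BJ)/def2-SVP in the gas phase came out 23.7 kcal/mol too high.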